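Which bonds have to be made and which have to give way, and between which labelled atoms? You read that off the reaction as drawn: `c1ccc([C:4]#[N+:3][S-:1])cc1.CO[CH:6]=[CH2:7]>>CO[C@H:6]1[C:4](c2ccccc2)=[N:3][S:1][CH2:7]1`. The step drawn here, read from left to right, is a 1,3-dipolar cycloaddition of a nitrile sulfide to an alkene. What are the two molecules? On the left stands benzonitrile sulfide, `[S-:1][N+:3]#[C:4]c1ccccc1`, with a phenyl group on C4, a triple bond C4-N3, a formal positive charge on N3 and a formal negative charge on S1. Its partner is methyl vinyl ether, `[CH2:7]=[CH:6]OC`, in which C6 carries the methoxy group and one hydrogen, and C7 is the methylene end of the double bond C6-C7. What has to be made? Two new bonds: C4-C6 joins the carbon with the phenyl group to the carbon with the methoxy group, and S1-C7 joins the sulfur to the methylene end. And what gives way? C4-N3, triple on the left, is double on the right, and C6-C7 drops to a single bond. The product, `CO[C@@H:6]1[CH2:7][S:1][N:3]=[C:4]1c1ccccc1`, is a five-membered ring of S1, N3, C4, C6 and C7, it carries no formal charges, and C6 is now a stereocentre. Barriers are heights above the separated molecules; every barrier here is an electronic energy at B3LYP-D3(BJ)/def2-SVP; the geometries are those optimised in the gas phase, and a solvent model enters by single-point energies on them. This step has a barrier of 8.3 kcal/mol in the gas phase and one of 10.1 kcal/mol in a conductor-like polarizable continuum model of toluene; that makes a shift of +1.8 kcal/mol. In the class as counted, 570 steps, the shifts centre on a median of +1.4 kcal/mol, with eight of ten inside +0.9 kcal/mol to +2.3 kcal/mol; this step belongs to those counted and lies within that span. When a further step of the class is taken up, the barrier in the gas phase plus 1.4 kcal/mol serves as the estimate of the one in the conductor-like model of toluene, in most cases within 0.9 kcal/mol, the farthest that the span runs from its median; the margin is on the shift alone, not on how true the continuum model is; at 0.9 kcal/mol the margin is over half of the median's 1.4 kcal/mol: the rule says which way the barrier shifts rather than how far. With this step's own numbers the rule reads 8.3 kcal/mol plus 1.4 kcal/mol, or 9.7 kcal/mol; the calculation in the conductor-like model of toluene gives 10.1 kcal/mol; the gap, 0.4 kcal/mol, lies inside the margin; without the 1.4 kcal/mol of the rule the gap is 1.8 kcal/mol.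

How often such an estimate holds was counted on some computed cases of the class; for further cases it may hold less often.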